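`C[C:3]1=[CH:8]CC[CH:6]=[CH:1]1.[CH2:5]=[O:2]>>C[C:3]1=[CH:1][C@@H:6]2CC[C@H:8]1[CH2:5][O:2]2`

`N#C[C:3]1=[CH:8]CC[CH:6]=[CH:1]1.[CH2:5]=[O:2]>>N#C[C:3]1=[CH:1][C@H:6]2CC[C@@H:8]1[CH2:5][O:2]2`

Each of the two reactions drawn here, read from left to right, is a hetero-Diels-Alder reaction of a diene with a heterodienophile.

One group separates these two drawings: the methyl member has a methyl group on C3, and the cyano member has a cyano group on that same atom. Everything else is shared. Each diene is a six-membered carbon ring with two conjugated double bonds, C8-C3 and C1-C6, and two methylene carbons complete the ring between C8 and C6. The partner in both reactions is formaldehyde, with its carbon labelled C5 and its oxygen O2. Two bonds form: C8-C5 and C6-O2. No bond breaks outright as drawn. C8-C3 drops to a single bond, C1-C6 drops to a single bond, and C5-O2 drops to a single bond, while C3-C1 rises to a double bond. The changed group therefore sits on an inner diene carbon. C3 takes part in neither new bond, but it is directly attached to C8, which does. Each product is a bicyclic ether with C6 and C8 as bridgeheads. Three two-atom bridges link them: C1 and C3, now joined by the double bond; the two methylene carbons; and O2 with C5. The methyl or cyano group stays on C3, in the alkene bridge.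

No lower barrier is named where the two lie within 1.0 kcal/mol; the level and the medium stay the same throughout: B3LYP-D3(BJ)/def2-SVP, in the gas phase; no structure is optimised anew for the other kind of energy: geometries and harmonic frequencies are those of B3LYP-D3(BJ)/def2-SVP; for either member a barrier is the height above the separated molecules; 298.15 K and 1 atm, ideal gas, are the conditions of the free energies; at the saddle point the two molecules move as one: of two molecules' translation and rotation only one molecule's is left, and the free energy counts that loss where the electronic energy does not.

In electronic energy, the methyl member has a barrier of 14.1 kcal/mol and the cyano member one of 15.7 kcal/mol; the gap is 1.6 kcal/mol, and the lower barrier is the methyl member's.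

The methyl member comes to a barrier of 26.9 kcal/mol in free energy, the cyano member to one of 29.9 kcal/mol: the two lie 3.0 kcal/mol apart, and the methyl member has the lower barrier.

The change from electronic energy to free energy moves the methyl member's barrier by +12.8 kcal/mol and the cyano member's by +14.2 kcal/mol; the gap between the two, counted as the cyano member's barrier less the methyl member's, changes from +1.6 kcal/mol to +3.0 kcal/mol, by 1.4 kcal/mol.

For the 509 pairs counted in this class, which 516 reactions make up, by size, the median move is 15.2 kcal/mol for a barrier and 0.4 kcal/mol for a gap, and eight gaps of ten move by 0.7 kcal/mol or less; where the gap is called in electronic energy, in 357 pairs, the order holds in free energy in 325, turns in none and is too close to call in 32; the count takes in this pair too.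

Where a further pair of the class comes in, the gap in free energy is estimated as the gap in electronic energy, plus or minus 0.7 kcal/mol in eight cases of ten; the barriers themselves move at least twice as far: 15.2 kcal/mol in the median against 0.4 kcal/mol; the 0.7 kcal/mol comes from the spread of the gaps' moves and says nothing of the error of the harmonic treatment.

Here the gap moves by 1.4 kcal/mol, which is beyond the allowance of 0.7 kcal/mol; the order of the two holds, with the methyl member the lower in electronic energy as in free energy.

How often such an estimate holds was counted on some computed cases of the class; for further cases it may hold less often.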